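`[Cu:2]<-1(<-[CH2:5]=[CH:3]1CCN1c2c(C)cccc2C(/C(C1=O)=C\NC(C)(C)C)=O)(<-[C:1]1N(c2c(C)cccc2C)C=CN1c1c(C)cccc1C)[B:4]1OCCO1`

The organic partner is a terminal alkene, C3-C5, bound to Cu2 through both of its carbons. A tether of methylene groups leads from C3 to the nitrogen of a six-membered lactam. That lactam is fused to a benzene ring bearing a methyl group; its other ring atoms include a ketone carbon and, between the ketone and the lactam carbonyl, a carbon carrying an enamine that ends in a tert-butyl group. The whole step is drawn here: `[Cu:2]<-1(<-[CH2:5]=[CH:3]1CCN1c2c(C)cccc2C(/C(C1=O)=C\NC(C)(C)C)=O)(<-[C:1]1N(c2c(C)cccc2C)C=CN1c1c(C)cccc1C)[B:4]1OCCO1>>[Cu:2]([C@@H:3](CCN1c2c(C)cccc2C(=O)/C(C1=O)=C\NC(C)(C)C)[CH2:5][B:4]1OCCO1)<-[C:1]1N(C=CN1c1c(cccc1C)C)c1c(C)cccc1C`. An arrow in the drawing marks a ligand atom that lends electrons to the metal, and neighbouring carbons with arrows are held side-on as one unit. The step is an insertion of an alkene into a copper-boron bond that leaves copper on the inner carbon. At the start Cu2 bears a dixylyl imidazolylidene carbene and a boryl group. The carbene carbon C1 lies in a five-membered ring between nitrogen atoms, and each of these nitrogens carries a dimethylphenyl ring. B4 lies in another five-membered ring, where both of its oxygen atoms are joined by an ethane bridge. The geometries and energies rest on the neural network potential OrbMol v2; OrbMol v2 approximates ωB97M-V/def2-TZVPD, and a small network trained at that level on like steps corrected geometries and energies alike. As drawn, C5-B4 forms, and Cu2-B4 and Cu2-C5 break. In the final form C3 carries Cu2, a hydrogen, the tether and the methylene carbon C5, which now holds the boryl group; C3 is a stereocentre there, and Cu2 holds C1 and C3 alone. The lactam, the ketone and the enamine stand as drawn at both ends of the step. The drawing set the direction of addition, the calculation did not choose it, and the direction that puts Cu2 on C5 is not covered here. No other reactive group of the molecule was tried. The complex was treated as a singlet throughout.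

The drawing leaves the path itself open. Does boron stay on the metal up to the saddle point? How far does C5 travel from Cu2? How much of the alkene link survives at the top? Do the carbene and C3 draw in toward Cu2? How tall is the climb, and how far down does the final form lie?

At the outset Cu2-B4 is 2.04 Å, at the top 2.05 Å. At the top Cu2-C5 is 2.00 Å; it is 2.04 Å at the outset and 2.96 Å at the finish. C3-C5 is 1.48 Å at the top, against 1.38 Å at the outset and 1.56 Å at the finish. Cu2-C3 moves from 2.13 Å at the outset to 2.00 Å at the top and to 1.96 Å at the finish. Cu2-C1 runs from 1.97 Å at the outset to 1.89 Å at the top and to 1.93 Å at the finish. At the finish C5-B4 comes to 1.55 Å. The saddle-point length of C5-B4 is left out, as the method fixes it less well.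

The energies complete the walk. Numbers mean gas-phase electronic energy, measured from the starting minimum. The step takes a climb of 12.2 kcal/mol to the saddle point. One initial conformer lies behind the barrier. Counted from the start, the final form is 20.6 kcal/mol lower. The final form then faces 32.8 kcal/mol for the reverse step.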